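`C1CC1[N+:1](=[CH2:3])[O-:4].CCC[C:5]#[N:6]`

Two bonds to make, C3-N6 and O4-C5, and the drawing to read them off is `C1CC1[N+:1](=[CH2:3])[O-:4].CCC[C:5]#[N:6]>>CCC[C:5]1=[N:6][CH2:3][N:1](C2CC2)[O:4]1`. As drawn, from left to right, this step is a 1,3-dipolar cycloaddition of a nitrone to a nitrile.

Left side, the nitrone `[CH2:3]=[N+:1]([O-:4])C1CC1`: N1 carries a formal plus charge and is double-bonded to the methylene carbon C3. It is single-bonded to O4, which carries the formal minus, and its third substituent is a cyclopropyl ring. The partner is the nitrile `CCC[C:5]#[N:6]`: C5 is triple-bonded to N6, and a straight propyl chain hangs on C5. Right side, one molecule, `CCC[C:5]1=[N:6][CH2:3][N:1](C2CC2)[O:4]1`: a five-membered ring running O4, C5, N6, C3, N1 and back to O4. As drawn, no atom leaves its partner; what goes is multiple-bond order. C3-N1 drops to a single bond. N6-C5 goes from triple to double, and that double bond now lies inside the ring. C3 is a ring methylene between N1 and N6. Both formal charges are gone: N1 is a neutral ring nitrogen bearing the cyclopropyl group, and O4 is a neutral ring oxygen between N1 and C5.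

A reaction energy is the difference between the separate, relaxed molecules of the two sides; electronic energies in the gas phase are used throughout; both levels are run on one set of geometries, from B3LYP-D3(BJ)/def2-SVP. The reaction energy of this step is -21.4 kcal/mol at B3LYP/def2-SVP, -26.3 kcal/mol at B3LYP-D3(BJ)/def2-SVP, a shift of -4.9 kcal/mol. Over 67 counted steps of this class, the shift has a median of -5.8 kcal/mol, eight of ten from -6.9 kcal/mol to -4.8 kcal/mol; among those counted, this step lies inside that span. Given a further step of the class, take 5.8 kcal/mol off the value at B3LYP/def2-SVP, and the result estimates its reaction energy at B3LYP-D3(BJ)/def2-SVP; the margin is 1.1 kcal/mol (how far the span above reaches from its median); the margin tells how well the one level can stand in for the other in this class, not how accurate either is. This step by the rule: -21.4 kcal/mol less 5.8 kcal/mol comes to -27.2 kcal/mol; the calculation at B3LYP-D3(BJ)/def2-SVP has -26.3 kcal/mol, a gap of 0.9 kcal/mol, inside the margin.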